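`CC(=O)O/[CH:2]=[CH:3]/[CH2:9][N:1]=[N+:7]=[N-:8]`

N8-C2 forms in `CC(=O)O/[CH:2]=[CH:3]/[CH2:9][N:1]=[N+:7]=[N-:8]>>CC(=O)O[C@H:2]([CH:3]=[CH2:9])[N:8]=[N+:7]=[N-:1]`. N1-C9 breaks in the same step. The step drawn here, read from left to right, is a [3,3]-sigmatropic shift of an allylic azide (Winstein rearrangement). On the reactant side stands an acetate ester of an enol: the ester oxygen sits on C2, and C2 is doubly bonded to C3, each of these two carbons bearing one hydrogen. That double bond is drawn trans, with the ester oxygen at one end and C9 at the other. C9 is a methylene carbon, singly bonded to C3 and carrying the azide group through N1; the azide chain runs N1, N7, N8, with N8 as its free end. On the product side stands an acetate ester in which the ester oxygen and the azide group share one carbon. C2 carries that oxygen, one hydrogen, C3 and N8, four different partners, and the drawing gives it a defined configuration. N1 is now the free end of the azide chain. C9-C3 rises to a double bond and C3-C2 drops to a single bond, which makes C3 and C9 a vinyl group on C2, with C9 as a methylene end bearing two hydrogens. The comparison is of electronic energies in the gas phase; both levels are run on one set of geometries, from B3LYP-D3(BJ)/def2-SVP; reaction energies are differences between the reactant and the product, each at its lowest located minimum. This step's reaction energy is -0.2 kcal/mol at M06-2X/def2-TZVP and -1.1 kcal/mol at ωB97M-V/def2-TZVP: the reaction energy shifts by -0.9 kcal/mol. Within the class, over 108 counted steps, shifts run from -1.0 kcal/mol to -0.1 kcal/mol in eight cases of ten, with a median of -0.7 kcal/mol; this step is among those counted and lies inside that span. For a further step of this class, its reaction energy at M06-2X/def2-TZVP less 0.7 kcal/mol stands for the one at ωB97M-V/def2-TZVP, give or take 0.6 kcal/mol, that span's farthest reach from its median; it is the shift's spread that the margin measures: how near either level comes to the true value is another matter. On this step: -0.2 kcal/mol less 0.7 kcal/mol gives -0.9 kcal/mol; at ωB97M-V/def2-TZVP the calculation gives -1.1 kcal/mol, 0.2 kcal/mol away, inside the margin.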